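Here is the reaction we are going to take apart today: `O=C(C(F)(F)F)[C:7]#[N+:9][S-:4].C[CH:1]=[O:2]>>C[C@H:1]1[S:4][N:9]=[C:7](C(=O)C(F)(F)F)[O:2]1`. Which bonds have to be made, and which broken? Two bonds form, C7-O2 and S4-C1. No bond is drawn as breaking outright; what you see are two multiple bonds that lose order in the drawing. O2-C1, the double bond of the carbonyl group, drops to a single bond. C7-N9, drawn as a triple bond on the left, stands as a double bond on the right. The step drawn here, read from left to right, is a 1,3-dipolar cycloaddition of a nitrile sulfide to a carbonyl group.

Now let us go through the molecules, atom by atom. What is the left-hand partner, `O=C([C:7]#[N+:9][S-:4])C(F)(F)F`? It is the nitrile sulfide. Its chain runs from a carbonyl carbon to C7, then N9, then S4. N9 carries the formal positive charge, and S4 carries the formal negative charge. S4 bears nothing else: it is the end of the chain. C7 bears, besides N9, a trifluoroacetyl group, which is a ketone carbonyl whose carbon also holds a trifluoromethyl group.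

And the right-hand partner, `C[CH:1]=[O:2]`? That is acetaldehyde. C1 is its carbonyl carbon and O2 its carbonyl oxygen. C1 bears a methyl group and a hydrogen. O2 bears nothing beyond C1.

Which end goes where? Read the labels: O2 goes to C7, the carbon with the trifluoroacetyl group, and S4 goes to C1, the carbon with the methyl group. So the carbon end of the chain meets the oxygen of the aldehyde, and the sulfur end meets its carbon, in the same step.

What do you get? Take the product, `C[C@@H:1]1[O:2][C:7](C(=O)C(F)(F)F)=[N:9][S:4]1`, and walk around it: the atoms run C1, S4, N9, C7, O2, and back to C1. That is a five-membered ring, with one sulfur, one nitrogen, one oxygen and two carbons. The formal charges are gone from the drawing. The trifluoroacetyl group stays on C7, with its own carbonyl drawn unchanged, and the methyl group stays on C1. C1 now holds O2, S4, the methyl group and a hydrogen, and it is drawn as a stereocentre.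

How far have the two new bonds come at the saddle point, and where does this step stand among its like?

A bond's progress is the share made of its change in Wiberg bond order from end to end of the path; the energies, electronic, in the gas phase, at B3LYP-D3(BJ)/def2-SVP, count from the complex of the two partners. The barrier comes to 12.1 kcal/mol, the reaction energy to -23.9 kcal/mol. The saddle point in numbers: C7-O2 1.92 Å (bond order 0.34) and S4-C1 2.66 Å (bond order 0.30). There the two forming bonds have come 32% of their way on the mean; in its class, 66 steps computed alike, the median is 32% and eight of ten lie between 29% and 34%: this step lies inside that span. Halved at the median of their reaction energies, -23.5 kcal/mol, these steps show a median of 31% at the saddle points of the more downhill half and of 32% in the other half: within a point of each other: in this class the two halves do not part; this step is of the more downhill half. Over 167 classes computed alike the classes' saddle points lie at a median of 26% in the most downhill third of the classes, by their median reaction energies (-107.9 kcal/mol to -35.0 kcal/mol), of 39% in the middle third and of 51% in the third at the uphill end (-7.8 kcal/mol to +38.4 kcal/mol); this step's class, at -23.5 kcal/mol, stands in the middle third; for related steps textbooks know this direction, the more downhill the earlier the saddle point, as the Hammond postulate. A next step of this step's class has 3 points to allow for around the class's median: eight of ten or more of its steps keep within that. With the geometries unchanged, a better level, ωB97M-V/def2-TZVP, gives this step a reaction energy of -35.7 kcal/mol. At ωB97M-V/def2-TZVP the median reaction energy for this step's class would be about -36 kcal/mol in place of -23.5 kcal/mol.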